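Let us begin with what the forecaster could see: the structures, the bonds that change and the question asked. And what could it not see? Any number from the calculation. You now get the same view: `Oc1ccc2c(ccc(c2)CCC(NC2=C([C@@:6](OC)([O-:1])[NH+:2]3CCCC3)C[C@@H](CC2)C)=O)c1.[c:9]1(=[O:7])[nH:3]cccc1>>c1cc(cc2c1cc(cc2)O)CCC(NC1CC[C@H](CC=1[C@@:6](OC)([OH:1])[N:2]1CCCC1)C)=O.[OH:7][c:9]1[n:3]cccc1`. What happens here is a proton relay through 2-pyridone which converts a zwitterionic tetrahedral adduct into the neutral one.

Read the left side with me. C6 carries the methoxy group, the negatively charged O1 and the positively charged N2, and N2 bears H2. In the pyridone, H3 sits on the ring nitrogen N3, and C9 carries the carbonyl oxygen O7. You can count the changes from the drawing. O1-H3 and H2-O7 form, while N2-H2 and N3-H3 break.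

How high should the barrier be? The forecaster reasoned that nothing would screen the charges on O1 and N2 in the gas phase. It expected neutralising them to be strongly downhill even after paying for the hydroxy tautomer. It reasoned that a step this exothermic should have a low barrier. It pictured both protons pulled toward their acceptors in the reactants, so only a small motion should be needed.

And what about the lengths at the transition state? The forecaster reasoned that the alkoxide O1 would be the strongest base present. It expected H3 to move from N3 toward O1 first, while H2 should stay close to N2. It thought O7 would become strongly basic only once N3 had lost its proton. You would then expect O1-H3 to be short and well developed at the transition state, though not a finished hydroxyl bond. N2-H2 should be only moderately stretched beyond a normal ammonium bond.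

Now open the calculation. Both geometries and energies rest on OrbMol v2 (a neural network potential). The zero is the reactant-side minimum, with gas-phase electronic energy; in that minimum the molecules form one complex.

What is the barrier, then? The calculation gives a barrier that comes to 5.0 kcal/mol. The blind guess of 3.0 kcal/mol for the barrier lies 2.0 kcal/mol under the calculated value. Just one starting arrangement and conformer of the partners was followed.

Turn to H3 and its two partners. Your reactants hold N3-H3 measuring 1.04 Å at the path's reactant end, and the product holds O1-H3 measuring 0.99 Å at the end of the path. The saddle point shows an N3-H3 length of 1.32 Å at the saddle and O1-H3 measuring 1.17 Å in the transition state. The forecast of 1.25 Å for O1-H3 is 0.08 Å longer than the calculated value.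

What do the bond orders add? GFN2-xTB provided the bond orders, of Wiberg's kind. For the bonds around H3, the saddle point has an O1-H3 bond order of 0.48 at the transition state and an N3-H3 bond order of 0.39. For the bonds around H2, you find an H2-O7 bond order of 0.17 and an N2-H2 bond order of 0.72. Now look at the heavy atoms, where the same structure has a C6-N2 bond order of 0.84 and an O7-C9 bond order of 1.42.

That leaves the second proton, H2. Toward O7, the saddle point shows H2-O7 measuring 1.52 Å in the transition structure, and the product shows an H2-O7 distance of 1.01 Å in the path's last minimum. And on N2? Your reactants have N2-H2 measuring 1.04 Å in the path's first minimum, and the saddle point has an N2-H2 separation of 1.09 Å in the transition structure. The forecast of 1.12 Å for N2-H2 is 0.03 Å longer than the calculated value. The potential was trained to match ωB97M-V/def2-TZVPD. The energy of the saddle point was lowered by three tenths of a kcal/mol, a shift fitted to DFT on like steps. Zero-point energy is left out of the electronic energies, and a hydrogen moves in this step. The drawing leaves out a hydrogen bond from a hydrogen on nitrogen of the substrate to O1, present at all three points.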